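`O=[C:8]([CH:3]=[N+:4]=[N-:9])[CH2:7]c1cccnc1>>[N:9]#[N:4].O=[C:8]=[CH:3][CH2:7]c1cccnc1`

`O=[C:8]([CH:3]=[N+:4]=[N-:9])[CH2:7]C1OCCO1>>[N:9]#[N:4].O=[C:8]=[CH:3][CH2:7]C1OCCO1`

The pair shown is made of two reactions of a single class: each time, from left to right as drawn, a Wolff rearrangement.

The single change between the two structures is the group on C7: a 3-pyridyl group in the 3-pyridyl member and a 1,3-dioxolan-2-yl group in the 1,3-dioxolan-2-yl member. The left-hand side of each reaction is one molecule, a diazo ketone. In it, C8 carries the carbonyl oxygen and is bonded to both C7 and C3, while C3 carries N4, which is bonded to the terminal N9. The right-hand side is two molecules: dinitrogen, made up of N4 and N9, and a ketene, in which C8 is doubly bonded to both the oxygen and C3. One bond is new on the right-hand side, C7-C3, and two are gone, C7-C8 and C3-N4. C8-C3 rises to a double bond, and N4-N9, drawn double on the left, is triple on the right. The changed group is attached directly to C7, an atom whose bonds change, on both sides: C7 links it to C8 on the left and to C3 on the right. The attachment point is a carbon of a six-membered ring with one nitrogen in the 3-pyridyl member, and the ring carbon between the two oxygens of a five-membered ring in the 1,3-dioxolan-2-yl member.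

The four reaction energies are computed at B3LYP-D3(BJ)/def2-SVP for the gas phase; reactants and products keep the structures optimised at B3LYP-D3(BJ)/def2-SVP, where their harmonic frequencies are computed as well; lower means further towards the negative; at 1.0 kcal/mol or less apart, two reaction energies are too close to call; for both members the reaction energy is taken between the separate, relaxed molecules of the two sides, right-hand side less left-hand side; each free energy is that of ideal gases at 1 atm and 298.15 K; one molecule ends as two in both reactions: translation and rotation are gained at the cost of vibration, a gain of entropy that the free energy counts and the electronic energy does not.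

The 3-pyridyl member has a reaction energy of -21.0 kcal/mol in electronic energy, the 1,3-dioxolan-2-yl member one of -23.7 kcal/mol: the 1,3-dioxolan-2-yl member is lower in reaction energy by 2.7 kcal/mol.

For the reaction energy in free energy the calculation returns -33.6 kcal/mol for the 3-pyridyl member and -36.0 kcal/mol for the 1,3-dioxolan-2-yl member; the difference comes to 2.4 kcal/mol, and the lower value belongs to the 1,3-dioxolan-2-yl member.

Subtracting the 3-pyridyl member's reaction energy from the 1,3-dioxolan-2-yl member's gives the energy of a formal exchange: the 1,3-dioxolan-2-yl member's reaction forwards, the 3-pyridyl member's backwards.

The step from electronic energy to free energy changes the reaction energy of the 3-pyridyl member by -12.6 kcal/mol and that of the 1,3-dioxolan-2-yl member by -12.3 kcal/mol; the difference was -2.7 kcal/mol and becomes -2.4 kcal/mol: a change of 0.3 kcal/mol.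

For 135 counted pairs from 108 reactions of the class, the median sizes are 12.5 kcal/mol for the shift of a reaction energy and 0.4 kcal/mol for the change of a difference; in eight pairs out of ten the change stays at 0.7 kcal/mol or less; ranking is possible in electronic energy for 63 pairs: in free energy the ranking comes out the same in 48, opposite in none, too close to call in 15; the pairs counted for the class include this pair.

For a pair of the class that was not counted, no correction is applied: the difference in electronic energy is taken over in free energy, and eight times out of ten that misses by 0.7 kcal/mol or less; of the 63 ranked pairs the ranking survives in 48; one reaction energy alone shifts by 12.5 kcal/mol in the median, at least double the 0.4 kcal/mol of a difference; whether the harmonic treatment is right in itself, these counts do not say.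

Held against that rule, this pair's difference changes by 0.3 kcal/mol, within the rule's 0.7 kcal/mol; and the 1,3-dioxolan-2-yl member keeps the lower reaction energy from electronic energy to free energy.

How often such an estimate holds was counted on some computed cases of the class; for further cases it may hold less often.

With the geometries unchanged, a better level, ωB97M-V/def2-TZVP, gives electronic reaction energies of -32.3 kcal/mol for the 3-pyridyl member and -35.3 kcal/mol for the 1,3-dioxolan-2-yl member.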